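`[N-:4]=[N+:7]=[O:8].CN(C)C(=O)[C:5]1=[CH:9]CCC1`

Five reacting atoms, N4, N7, O8, C5 and C9, make up the ring at the saddle point of this step, and a sceptic wants to see them in the structures: `[N-:4]=[N+:7]=[O:8].CN(C)C(=O)[C:5]1=[CH:9]CCC1>>CN(C)C(=O)[C@:5]12CCC[C@H:9]1[N:4]=[N:7][O:8]2`.

As drawn, from left to right, this step is a 1,3-dipolar cycloaddition of nitrous oxide to an alkene.

What can be read off the drawing? The three-atom chain N4, N7, O8 has nitrogen at one end and oxygen at the other. The carbon pair C5 and C9 is joined by the double bond of the carbocycle. C5 bears the dimethylamide group, and C9 bears a hydrogen. Each end of the chain goes to its own carbon: O8-C5 forms and N4-C9 forms, in the same step. Two bonds form, C5-C9 drops to a single bond, and O8-N7 drops to a single bond. In the product, C5 and C9 are shared by the carbocycle and the new ring through N4, N7 and O8.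

Where do the structures behind any energy come from? The saddle point and the minima on both sides were optimised at B3LYP-D3(BJ)/def2-SVP, and the other levels are single points on those structures. That leaves two open questions. How high is the barrier at each level, and how far apart do the levels stand for this one saddle point?

What follows is electronic energy at B3LYP-D3(BJ)/def2-SVP in the gas phase, with each barrier counted from the separated molecules, wherever nothing else is named. The level of the geometry places the saddle point at a barrier that comes to 21.7 kcal/mol in electronic energy above the separated molecules at B3LYP-D3(BJ)/def2-SVP in the gas phase. What comes of the figure with a different basis set? This single point brings a barrier that comes to 20.4 kcal/mol in electronic energy above the separated molecules at B3LYP-D3(BJ)/6-31G(d)//B3LYP-D3(BJ)/def2-SVP in the gas phase. And with a different functional on that basis set? The calculation here has a barrier that comes to 25.2 kcal/mol in electronic energy above the separated molecules at M06-2X/6-31G(d)//B3LYP-D3(BJ)/def2-SVP in the gas phase. What of a third functional, back on the basis set of the geometry? This single point yields a barrier that comes to 26.6 kcal/mol in electronic energy above the separated molecules at ωB97X-D/def2-SVP//B3LYP-D3(BJ)/def2-SVP in the gas phase.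

What about the two ends of the step, the separate molecules on the left and the product on the right? The level of the geometry returns a reaction energy that comes to -12.4 kcal/mol in electronic energy between the separate, relaxed molecules of the two sides at B3LYP-D3(BJ)/def2-SVP in the gas phase. The different basis set brings a reaction energy that comes to -16.1 kcal/mol in electronic energy between the separate, relaxed molecules of the two sides at B3LYP-D3(BJ)/6-31G(d)//B3LYP-D3(BJ)/def2-SVP in the gas phase. The next level in line has a reaction energy that comes to -22.0 kcal/mol in electronic energy between the separate, relaxed molecules of the two sides at M06-2X/6-31G(d)//B3LYP-D3(BJ)/def2-SVP in the gas phase. The third functional yields a reaction energy that comes to -16.2 kcal/mol in electronic energy between the separate, relaxed molecules of the two sides at ωB97X-D/def2-SVP//B3LYP-D3(BJ)/def2-SVP in the gas phase.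

How far does each barrier stand from that of the geometry's own level? Set against B3LYP-D3(BJ)/def2-SVP, B3LYP-D3(BJ)/6-31G(d)//B3LYP-D3(BJ)/def2-SVP lowers the barrier, counted from the separated molecules, by 1.3 kcal/mol; both barriers are in electronic energy in the gas phase. Next in line, set against B3LYP-D3(BJ)/def2-SVP, M06-2X/6-31G(d)//B3LYP-D3(BJ)/def2-SVP raises the barrier, counted from the separated molecules, by 3.5 kcal/mol; both barriers are in electronic energy in the gas phase. Finally, set against B3LYP-D3(BJ)/def2-SVP, ωB97X-D/def2-SVP//B3LYP-D3(BJ)/def2-SVP raises the barrier, counted from the separated molecules, by 4.9 kcal/mol; both barriers are in electronic energy in the gas phase.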